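In `C[C:5](=[O:6])[N:1](c1ccc(F)cc1)[SiH3:4]>>C/[C:5]([O:6][SiH3:4])=[N:1]\c1ccc(F)cc1`, Si4-O6 forms. In the same step, Si4-N1 breaks. As drawn, from left to right, this step is a 1,3-shift of a silyl group from nitrogen to oxygen. The reactant, `C[C:5](=[O:6])[N:1]([SiH3:4])c1ccc(F)cc1`, is an acetamide in which the nitrogen atom N1 has three bonded partners: the carbonyl carbon C5, one carbon of a benzene ring, and the silicon atom Si4. The ring holds a fluorine atom on the carbon para to N1. Si4 bears three hydrogens, and its fourth bond runs to N1. C5 holds a methyl group, a double bond to O6 and a single bond to N1. O6 is bonded to C5 alone and carries no other group, and no bond joins O6 to Si4 in the reactant. Neither structure as drawn has a formal charge. The chain N1, C5, O6 stays connected in that order from one side of the reaction to the other, and the other two changes lie within it: N1-C5 rises to a double bond, and C5-O6 drops to a single bond. The methyl group, the three hydrogens on silicon and the fluorinated ring take part in none of the listed bond changes. The product, `C/[C:5](=[N:1]\c1ccc(F)cc1)[O:6][SiH3:4]`, is a silyl imidate, and what is new in it is the Si4-O6 bond and the double bond between N1 and C5: O6 now bears the silyl group, and N1 bears the ring and C5 with nothing on silicon's side. Counted from the reactant at its lowest located minimum; in this class one molecule passes through the saddle point; all at B3LYP-D3(BJ)/def2-SVP in the gas phase, the geometries and harmonic frequencies too. Zero-point energy is what a molecule's vibrations keep at absolute zero; a barrier takes in its change from starting point to saddle point. In electronic energy 12.5 kcal/mol, with zero-point energy 12.5 kcal/mol: this reaction's correction comes to 0.0 kcal/mol. 104 reactions counted for the class: a median correction of -0.5 kcal/mol, four in five between -0.8 kcal/mol and -0.3 kcal/mol. Taking 0.5 kcal/mol off the electronic barrier of each of these reactions gave the one with zero-point energy to within 0.3 kcal/mol in at least four cases in five: the margin to keep. 12.5 kcal/mol less 0.5 kcal/mol leaves 12.0 kcal/mol; computed: 12.5 kcal/mol; the gap, 0.5 kcal/mol, lies outside the margin.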